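Student: When this nitrile imine meets this imine, which bonds change, and how does the path run from one end to the other?

Tutor: Begin with the drawing, `C[C:9]#[N+:1][N-:5]c1ccc(F)cc1.C[N:3]=[CH2:4]>>C[C:9]1=[N:1][N:5](c2ccc(F)cc2)[CH2:4][N:3]1C`, and with the groups that sit on the reacting atoms. As drawn, from left to right, this step is a 1,3-dipolar cycloaddition of a nitrile imine to an imine.

On the left stands `C[C:9]#[N+:1][N-:5]c1ccc(F)cc1`. Its C9 carries a methyl group and is drawn with a triple bond to N1, which bears the formal positive charge. N1 is joined by a single bond to N5, which bears the formal negative charge, and N5 carries a benzene ring with a fluorine atom in the para position. That gives a chain of three atoms: C9, N1 and N5. The partner, `C[N:3]=[CH2:4]`, has a methyl group on N3, and N3 is double-bonded to C4, a methylene end.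

Now read the right-hand side, `C[C:9]1=[N:1][N:5](c2ccc(F)cc2)[CH2:4][N:3]1C`. Two new bonds appear there: C9-N3 forms, and N5-C4 forms. Each one joins an end of the chain of three atoms to an end of the partner's double bond. They close a five-membered ring made of C9, N1, N5, C4 and N3. The methyl groups stay on C9 and N3, and the fluorinated ring stays on N5. N3-C4 drops to a single bond. C9-N1 is drawn triple on the left and double on the right. N1-N5 is drawn single on both sides.

For energies and timing we turn to the calculation. What follows is electronic energy at B3LYP-D3(BJ)/def2-SVP in the gas phase, with each barrier counted from the complex of the two partners, wherever nothing else is named. The bond orders are of Wiberg's kind, in the IAO basis and the charges are IAO charges.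

Where does the transition state lie? The transition state lies at 19% of the stretch of the path in which the bonds change. Look there at C9-N3 and N5-C4, the two bonds in the making: 19% into the stretch of the path in which the bonds change, the electronic energy at B3LYP-D3(BJ)/def2-SVP in the gas phase stands at 8.1 kcal/mol above the complex of the two partners; C9-N3 is 2.11 Å long (bond order 0.27), N5-C4 is 2.56 Å long (0.14).

What barrier does the step have? The path itself has a barrier of 8.1 kcal/mol above the complex of the two partners, in electronic energy at B3LYP-D3(BJ)/def2-SVP in the gas phase. Beside it stands a barrier of 9.4 kcal/mol above the complex of the two partners, in electronic energy at ωB97M-V/def2-TZVP//B3LYP-D3(BJ)/def2-SVP in the gas phase.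

How far have the forming bonds come at the transition state? At the transition state the two forming bonds stand, on average, at 19% of their change in bond order; under 40% counts as early and over 60% as late, so it is early; the per cent of the stretch measures something else, the place on the way.

Do the two new bonds change together or one after the other? Along the path C9-N3 changes before N5-C4. Put in numbers, C9-N3 reaches half of its change at 30% of the stretch of the path in which the bonds change, and N5-C4 reaches half of its change at 68% of that stretch. The path runs in two stages through a single transition state, with no minimum between them.

Now take C9-N3 and N5-C4 once more, and with them the energy: 98% into the stretch of the path in which the bonds change, the electronic energy at B3LYP-D3(BJ)/def2-SVP in the gas phase stands at 39.4 kcal/mol below the complex of the two partners; C9-N3 is 1.42 Å long (bond order 1.05), N5-C4 is 1.52 Å long (0.94). The point at 98% of that stretch is not the path's end: its energy stands 14.3 kcal/mol above the minimum at the product end of the path. For the whole step the calculation finds a reaction energy of -53.7 kcal/mol between the minima at the two ends of the path, in electronic energy at B3LYP-D3(BJ)/def2-SVP in the gas phase.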